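Start from the reacting atoms and what sits on them, as drawn in `O=c1o[cH:5][c:4](C(F)(F)F)[cH:9][cH:6]1.CN(C)C(=O)[C:7]#[CH:8]>>CN(C)C(=O)[C:7]1=[CH:8][C@H:5]2OC(=O)[C@@H:6]1[CH:9]=[C:4]2C(F)(F)F`. As drawn, from left to right, this step is a Diels-Alder reaction of a 2-pyrone with an alkyne.

The pyrone `O=c1[cH:6][cH:9][c:4](C(F)(F)F)[cH:5]o1` is a six-membered ring of five carbons and one oxygen, with a carbonyl group at the ring carbon bonded to that oxygen. Its two reacting ends are C5 and C6, and each carries one hydrogen. C5 is bonded to the ring oxygen and C6 is bonded to the carbonyl carbon, so each end of the ring's ester link sits on one reacting carbon. Between them run C4 and C9. C4 is bonded to C5 and carries the trifluoromethyl group; C9 is bonded to C6 and carries a hydrogen. So the trifluoromethyl group stands one atom away from C5, and the only carbon substituent on the path from C5 to C6 through C4 and C9 is that group.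

The alkyne `[CH:8]#[C:7]C(=O)N(C)C` has C7 and C8 joined by the triple bond. C7 carries the dimethylamide group through its carbonyl carbon, and C8 carries a hydrogen. Of the four carbons that take new bonds, C7 is thus the one with a group other than hydrogen and a ring neighbour sitting directly on it in the alkyne partner.

Two bonds form: C6-C7 and C5-C8. That pairing joins the amide-bearing alkyne carbon to the pyrone carbon beside the carbonyl, and the hydrogen-bearing alkyne carbon to the pyrone carbon beside the ring oxygen. Around the old ring, C4-C5 drops to a single bond, C6-C9 drops to a single bond and C9-C4 rises to a double bond. C7-C8 goes from a triple bond to a double bond. No bond breaks in this step as drawn: the ring oxygen stays on C5 and the carbonyl carbon stays on C6.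

The product `CN(C)C(=O)[C:7]1=[CH:8][C@H:5]2OC(=O)[C@@H:6]1[CH:9]=[C:4]2C(F)(F)F` is bridged. A six-membered ring of carbons now carries the ring oxygen and the carbonyl carbon as a bridge across it, with the amide on the double bond C7-C8 and the trifluoromethyl group on the double bond C9-C4.

At B3LYP-D3(BJ)/def2-SVP in the gas phase: electronic energies, counted from the complex of the two partners; a bond's progress is the share made of its change in Wiberg bond order between the path's two ends. 24.9 kcal/mol up to the saddle point, -28.4 kcal/mol from end to end of the path. The saddle point has C6-C7 at 2.40 Å (bond order 0.25) and C5-C8 at 2.07 Å (bond order 0.41). On the mean the two forming bonds have come 34% of their way at the saddle point; the 234 steps of its class computed alike show a median of 33%, eight of ten between 31% and 35%: this step lies at the upper edge of that span, within a point of its end. Halved at the median of their reaction energies, -32.0 kcal/mol, these steps show a median of 32% at the saddle points of the more downhill half and of 34% in the other half: in this class the bonds have come less far at the saddle points of the more downhill steps; this step is of the less downhill half. Taken class by class, 159 classes computed alike: the classes' saddle points lie at a median of 26% in the third with the most downhill median reaction energies (-108.0 kcal/mol to -34.6 kcal/mol), 39% in the middle third, 51% in the third at the uphill end (-9.5 kcal/mol to +38.3 kcal/mol); this step's class, at -32.0 kcal/mol, belongs to the middle third; for related steps textbooks know this direction, the more downhill the earlier the saddle point, as the Hammond postulate. Eight of ten or more of the steps of this step's class keep within 2 points of its median; allow for as much on a next step of the class; less far the more downhill that next step is.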